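Question: for the fragmentation `C[CH:2]([N:1]=O)[CH:4](C)[CH2:5]N>>C/[CH:2]=[CH:4]/C.N[CH2:5][N:1]=O`, how high is the barrier, how long are the breaking bonds at the saddle point, and where on the path does the saddle point lie?

The forecaster could see the drawn structures, the list of bonds that change, the method and the medium; it could see no energy, no length and no bond order from the calculation. The structures say this much. In `C[CH:2]([N:1]=O)[CH:4](C)[CH2:5]N` the nitroso nitrogen N1 sits on C2, C2 is joined to C4, and C4 carries the methylene carbon C5, which bears the amino group. In the products N1 is attached to C5 in `N[CH2:5][N:1]=O`, and C2 and C4 are the two alkene carbons of `C/[CH:2]=[CH:4]/C`. C5-N1 forms, C4-C5 breaks and C2-N1 breaks, and C2-C4 rises to a double bond. The reacting atoms N1, C2, C4 and C5 form a ring of four atoms at the transition state.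

The forecaster reasoned that a shift through so small a ring should be costly. It thought that the amino group on C5 could take up positive charge as the bond from C5 to C4 lengthens, and that the lone pair on N1 would be suited to approach that carbon. The methyl groups on C2 and C4 were expected to support the emerging double bond. The forecaster concluded that this polarisation should bring the barrier down from what a purely homolytic route would cost. On geometry, the forecaster argued that the new bond could not form until the fragments had swung into place, so that both breaking bonds should be stretched yet still partly bonded. It expected the carbon-carbon bond to be the more stretched of the two, since the forecaster thought it weakened by the amino group. The forecaster judged that the forming and breaking bonds would all stand midway, and it guessed a central transition state.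

Now the optimised structures, beginning with the geometry. The carbon-carbon bond starts with C4-C5 at 1.55 Å at the reactant end of the path. The saddle point has C4-C5 at 2.58 Å at the transition state. The forecast of 2.20 Å for C4-C5 was 0.38 Å too short. The bond between carbon and the nitroso nitrogen starts with C2-N1 at 1.50 Å at the reactant end of the path. At the saddle point the calculation finds C2-N1 at 1.61 Å at the transition state. On this second length, the forecast of 2.10 Å for C2-N1 was 0.49 Å too long. The new bond appears as C5-N1 at 2.14 Å, and it ends as C5-N1 at 1.51 Å at the product end of the path. The saddle point carries a single imaginary frequency of 317i cm-1.

The energy comes next, and a convention is needed: unless something else is named, an energy here is an electronic energy at B3LYP-D3(BJ)/def2-SVP in the gas phase, and a barrier is counted from the minimum at the reactant end of the path. Single points at two other methods give a 64.5 kcal/mol barrier in electronic energy above the minimum at the reactant end of the path at M06-2X/def2-TZVP//B3LYP-D3(BJ)/def2-SVP in the gas phase and a 65.6 kcal/mol barrier in electronic energy above the minimum at the reactant end of the path at ωB97M-V/def2-TZVP//B3LYP-D3(BJ)/def2-SVP in the gas phase. The geometry's own method yields a 53.1 kcal/mol barrier in electronic energy above the minimum at the reactant end of the path at B3LYP-D3(BJ)/def2-SVP in the gas phase. The blind forecast of 55.0 kcal/mol for the barrier in electronic energy above the minimum at the reactant end of the path at B3LYP-D3(BJ)/def2-SVP in the gas phase was 1.9 kcal/mol too high, which counts as a hit. The step as a whole has a 14.9 kcal/mol reaction energy in electronic energy between the minima at the two ends of the path at B3LYP-D3(BJ)/def2-SVP in the gas phase.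

What remains is how far each bond has come at the saddle point. For this, charges are IAO charges and bond orders are Wiberg bond orders in the IAO basis. C4-C5 has made 78% of its change in bond order at the transition state. C5-N1 has made 39% of its change in bond order, and C2-N1 has made 20% of its change in bond order. Contrary to the guess that the bonds would all stand midway, C4-C5 is past that point and C2-N1 is short of it. On average the three forming and breaking bonds stand at 46% of their change in bond order. As to the place of the saddle point on the path, the blind forecast that the transition state would be central holds: the transition state is central.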